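`Clc1ccc(/[CH:6]=[S+:3]/[O-:1])cc1.C[C:9]#[CH:8]>>C[C:9]1=[CH:8][C@H:6](c2ccc(Cl)cc2)[S:3][O:1]1`

`Clc1ccc(/[CH:6]=[S+:3]/[O-:1])cc1.OC[C:9]#[CH:8]>>OC[C:9]1=[CH:8][C@H:6](c2ccc(Cl)cc2)[S:3][O:1]1`

As drawn, from left to right, either reaction is a 1,3-dipolar cycloaddition of a sulfine (a thiocarbonyl oxide) to an alkyne.

The methyl member and the hydroxymethyl member start from the same sulfine: a carbon, C6, carrying one hydrogen and a para-chlorophenyl ring, double-bonded to a positively charged sulfur, S3, which holds a negatively charged oxygen, O1. That three-atom chain of C6, S3 and O1 is the dipole. The partner is a terminal alkyne with its triple bond between C8 and C9, and C8 carries a hydrogen. Two new bonds form: C6-C8 and O1-C9. No bond breaks outright. C6-S3 drops to a single bond, and C8-C9 becomes a double bond. The one group that differs stands on C9. In the methyl member it is a methyl group, so the alkyne is propyne; in the hydroxymethyl member it is a hydroxymethyl group, so the alkyne is propargyl alcohol. In both, the group sits directly on an atom that gains a bond, the alkyne carbon joined to O1 in the product. Each product is a neutral five-membered ring of O1, S3, C6, C8 and C9, with a double bond between C8 and C9, the aryl ring on C6 and the varied group on C9.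

A gap is called only where it is larger than 1.0 kcal/mol; the energies at both levels rest on the geometries optimised at B3LYP-D3(BJ)/def2-SVP; the kind of energy and the medium stay the same throughout: electronic energy, in the gas phase; both members' barriers are counted from the separated molecules.

The methyl member comes to a barrier of 9.6 kcal/mol at B3LYP-D3(BJ)/def2-SVP, the hydroxymethyl member to one of 2.4 kcal/mol; the hydroxymethyl member's is the lower by 7.2 kcal/mol.

At ωB97M-V/def2-TZVP, the methyl member has a barrier of 18.3 kcal/mol and the hydroxymethyl member one of 13.4 kcal/mol, a gap of 4.9 kcal/mol with the hydroxymethyl member as the lower.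

Going from B3LYP-D3(BJ)/def2-SVP to ωB97M-V/def2-TZVP, the barrier of the methyl member moves by +8.7 kcal/mol, that of the hydroxymethyl member by +11.0 kcal/mol; the hydroxymethyl member's barrier less the methyl member's makes a gap of -7.2 kcal/mol before the change and of -4.9 kcal/mol after, a move of 2.3 kcal/mol.

For the 562 pairs counted in this class, which 457 reactions make up, barriers move by 10.3 kcal/mol in the median, gaps by 0.5 kcal/mol, each taken without its sign; in eight of ten pairs the gap moves by 1.1 kcal/mol at most; counted over the 276 pairs whose gap is called at B3LYP-D3(BJ)/def2-SVP: the same order at ωB97M-V/def2-TZVP in 214, the other order in none, too close to call in 62; the count holds this pair too.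

Where a further pair of the class comes in, the gap at B3LYP-D3(BJ)/def2-SVP carries over to ωB97M-V/def2-TZVP as it is, within 1.1 kcal/mol in eight cases of ten; a barrier by itself moves by 10.3 kcal/mol in the median, at least twice as far as a gap (0.5 kcal/mol); the 1.1 kcal/mol comes from the spread of the gaps' moves and holds nothing of the error of either level.

The gap of this pair moves by 2.3 kcal/mol, which lies beyond the 1.1 kcal/mol of eight in ten; the hydroxymethyl member has the lower barrier at B3LYP-D3(BJ)/def2-SVP and at ωB97M-V/def2-TZVP alike: the order holds.

How often such an estimate holds was counted on some computed cases of the class; for further cases it may hold less often.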